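Start with the reactant as drawn, its reacting atoms labelled: `C[C@H:7]1[CH:9]=[C:4](c2ccoc2)[CH2:2][C:3](=O)[O:1]1`. The ring that holds the ester group has six atoms. C7 carries a methyl group and a hydrogen, and it links O1 to C9. C4 carries a furyl group and is double-bonded to C9. C2 is a methylene group between C4 and C3. C3 is the carbonyl carbon, and it is bonded to O1.

What does the step do to these atoms? The reaction as drawn is `C[C@H:7]1[CH:9]=[C:4](c2ccoc2)[CH2:2][C:3](=O)[O:1]1>>C/[CH:7]=[CH:9]\[C:4](c1ccoc1)=[CH2:2].O=[C:3]=[O:1]`. The step drawn here, read from left to right, is a retro-hetero-Diels-Alder loss of carbon dioxide from a 3,6-dihydro-2-pyranone to a diene. C2-C3 breaks and C7-O1 breaks. C2-C4 rises to a double bond, C9-C7 rises to a double bond and O1-C3 rises to a double bond, while C4-C9 drops to a single bond. On the right, C2, C4, C9 and C7 make up the chain of the diene, with the furyl group still on C4 and the methyl group still on C7. C3 leaves with O1 and the carbonyl oxygen as carbon dioxide.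

How many stages should the path have? The forecaster reasoned that the electrons would reorganize around the ring in one cyclic event. It expected a single transition state with no intermediate.

Which of the two breaking bonds should move first? The forecaster judged the two bonds to be unequal. Stretching C7-O1 should develop allylic, cation-like character at C7, and the methyl group should stabilize that character. The forecaster pictured O1 taking up density that the carbonyl group would partly share. Cleaving C2-C3 would place negative character on C2, and this was thought to be less comfortable. The forecaster concluded that C7-O1 would change ahead of C2-C3.

Where on the path should the transition state lie? The forecaster assumed that the loss of carbon dioxide would be close to thermoneutral. It reasoned that the transition state should therefore be central, with both bonds at a similar stage of breaking.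

How high should the barrier be? The forecaster reasoned that the furyl group on C4 should lower it by conjugating with the forming diene, and that the methyl group on C7 should help as well.

The calculation now takes over. Unless something else is named, an energy here is an electronic energy at B3LYP-D3(BJ)/def2-SVP in the gas phase, and a barrier is counted from the minimum at the reactant end of the path. The bond orders are of Wiberg's kind, in the IAO basis.

What is there to watch in the molecule along the way? The two bonds that break, C2-C3 and C7-O1, are the ones to follow. 50% into the stretch of the path in which the bonds change, the electronic energy at B3LYP-D3(BJ)/def2-SVP in the gas phase stands at 40.4 kcal/mol above the minimum at the reactant end of the path; C2-C3 is 1.68 Å long (bond order 0.72), C7-O1 is 2.27 Å long (0.26).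

Where does the transition state lie? The transition state lies at 54% of the stretch of the path in which the bonds change. The blind forecast that the transition state would be central holds: judged by how far the bond changes have come, the transition state is central. Close to the transition state, though, the two bonds are at less similar stages of breaking than the forecaster expected, with C7-O1 further along than C2-C3.

How high is the top of the path? The calculation gives a barrier in electronic energy above the minimum at the reactant end of the path at B3LYP-D3(BJ)/def2-SVP in the gas phase that comes to 40.6 kcal/mol. Beside it stands a barrier in electronic energy above the minimum at the reactant end of the path at ωB97M-V/def2-TZVP//B3LYP-D3(BJ)/def2-SVP in the gas phase that comes to 46.9 kcal/mol. The blind forecast of 32.0 kcal/mol for the barrier in electronic energy above the minimum at the reactant end of the path at B3LYP-D3(BJ)/def2-SVP in the gas phase was 8.6 kcal/mol too low.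

How many stages does the path pass through? The blind forecast that the path would run in one stage holds: the path has a single stage.

Do the two breaking bonds change together or one after the other? C7-O1 reaches half of its change at 37% of the stretch of the path in which the bonds change, and C2-C3 reaches half of its change at 67% of that stretch. The blind forecast that C7-O1 would change before C2-C3 along the path holds: along the path C7-O1 changes before C2-C3.

What do the same two bonds look like beyond the transition state? 76% into the stretch of the path in which the bonds change, the electronic energy at B3LYP-D3(BJ)/def2-SVP in the gas phase stands at 34.5 kcal/mol above the minimum at the reactant end of the path; C2-C3 is 1.98 Å long (bond order 0.34), C7-O1 is 2.51 Å long (0.05).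

The point at 76% of that stretch is not the path's end: its energy stands 31.1 kcal/mol above the minimum at the product end of the path. The calculation puts the whole step at a reaction energy in electronic energy between the minima at the two ends of the path at B3LYP-D3(BJ)/def2-SVP in the gas phase that comes to 3.4 kcal/mol.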